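The first thought on seeing the structures goes to what joins what: `C[CH:5]=[N+:8]=[N-:3].COC(=O)[C:7]1=[CH:4]C(=O)C=CC1=O>>COC(=O)[C@:7]12C(=O)C=CC(=O)[C@H:4]1[N:3]=[N:8][C@H:5]2C`.

The step drawn here, read from left to right, is a 1,3-dipolar cycloaddition of a diazo compound to an alkene.

Partner A is `C[CH:5]=[N+:8]=[N-:3]`, which bears N3, C5 and N8, and partner B is `COC(=O)[C:7]1=[CH:4]C(=O)C=CC1=O`, which bears C4 and C7.

Two bonds form, C5-C7 and N3-C4, and a new ring of five atoms closes through N3, N8, C5, C7 and C4. The C7-C4 and C5-N8 double bonds drop to single bonds in the product. The ester group sits on C7, the methyl group sits on C5, and two ring carbonyl groups flank C7 and C4.

What should the meeting of these two molecules look like? The forecaster reasoned that the ester and the two carbonyl groups should leave the C7-C4 double bond strongly electron-poor. It reasoned that C5 should be the nucleophilic end of the dipole. The forecaster expected C5 to attack C7, the position thought best able to carry the developing negative charge through the neighbouring carbonyl and ester, but this reasoning was mistaken: attack at C7 puts that charge on C4, and those two groups make C4 the more electrophilic carbon. It expected the C5-C7 distance at the transition state to be the shorter one, and it expected N3-C4 to stay distinctly longer.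

How hard should the climb be? The forecaster argued that the activation of the quinone from two sides should ease the barrier. It reasoned that the new quaternary centre at C7 should add some cost. The forecaster assumed that bringing two molecules together should add a further penalty in free energy. It inferred its figure for the barrier from an electronic estimate plus that penalty. The forecaster judged that the transition state should be early, with both partners close to their starting geometries.

What kind of path does the calculation find? The path has a single stage, and its saddle point has a single imaginary frequency of 346i cm-1. Of the stretching of the two forming bonds in the imaginary mode, C5-C7 makes up 59%.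

How far apart are the reacting atoms at that saddle point? The optimised structure has a C5-C7 distance of 2.20 Å at the transition state.

The forecast of 2.15 Å for C5-C7 came out 0.05 Å too short, which counts as a hit.

The nitrogen end of the dipole comes next, with an N3-C4 distance of 2.19 Å.

The forecast of 2.60 Å for N3-C4 came out 0.41 Å too long.

The closed ring has a C5-C7 distance of 1.56 Å at the product end of the path and an N3-C4 distance of 1.51 Å.

How far have the bonds come in electronic terms? For this question, the bond orders are of Wiberg's kind, in the IAO basis and the charges are IAO charges, at B3LYP-D3(BJ)/def2-SVP. At the saddle point, the bond order of C5-C7 at the transition state, 0.37, and that of N3-C4, 0.33, are about the same. C5-C7 stands at 38% of its change in bond order at the transition state, and N3-C4 stands at 34% of its change in bond order. The two forming bonds have made 36% of their change in bond order on average. Around the two new contacts, the same structure carries C5-N8 with a bond order of 1.26, C7-C4 with a bond order of 1.38 and N8-N3 with a bond order of 2.28. The calculation also gives a synchronicity of 0.94 at the transition state, and C5-C7 and N3-C4 are about equally far along at the transition state.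

The blind forecast that the transition state would be early holds: this is an early transition state.

Which way does charge travel between the two molecules? At the saddle point, partner A has given up 0.26 e of charge at the transition state, and partner B has taken up 0.26 e of charge at the transition state. The frontier orbitals belong to the same question: the separate molecules offer the HOMO of partner A at -5.7 eV at B3LYP-D3(BJ)/def2-SVP and the LUMO of partner B at -3.9 eV at B3LYP-D3(BJ)/def2-SVP. Set side by side, the gap from the HOMO of partner A to the LUMO of partner B at B3LYP-D3(BJ)/def2-SVP, 1.9 eV, is smaller than the gap from the HOMO of partner B to the LUMO of partner A at B3LYP-D3(BJ)/def2-SVP, 6.2 eV.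

That leaves the energies, and one convention covers them: energies are given in free energy (low modes after Grimme, 1 M) at ωB97M-V/def2-TZVP//B3LYP-D3(BJ)/def2-SVP in the gas phase, unless something else is named, and a barrier is counted from the separated molecules. On the deformation of the two molecules at the saddle point, the electronic distortion energy of partner A at B3LYP-D3(BJ)/def2-SVP in the gas phase, 19.0 kcal/mol, is larger than that of partner B, 10.8 kcal/mol. Their contact brings an electronic interaction energy of -31.1 kcal/mol between the two distorted partners at the transition state at B3LYP-D3(BJ)/def2-SVP in the gas phase. For the step as a whole, the calculation has a reaction energy in free energy (low modes after Grimme, 1 M) between the separate, relaxed molecules of the two sides at ωB97M-V/def2-TZVP//B3LYP-D3(BJ)/def2-SVP in the gas phase that comes to -20.6 kcal/mol. The climb itself is a barrier of 16.0 kcal/mol in free energy (low modes after Grimme, 1 M) above the separated molecules at ωB97M-V/def2-TZVP//B3LYP-D3(BJ)/def2-SVP in the gas phase.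

The blind forecast of 22.0 kcal/mol for the barrier in free energy (low modes after Grimme, 1 M) above the separated molecules at ωB97M-V/def2-TZVP//B3LYP-D3(BJ)/def2-SVP in the gas phase came out 6.0 kcal/mol too high.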